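`[Pd+:2](<-[P:1](C(C)(C)C)(C(C)(C)C)C(C)(C)C)(<-[OH:5][B-:3]1(OCCO1)[c:4]1ccc(cc1)F)[c:6]1cnc(cc1)Nc1nc2c([nH]1)cc(N1CCNCC1)cc2`

You asked which group actually moves in this step, and the answer starts with the neighbours of the metal. Next to Pd2 sit P1, C6 of a pyridine ring, and O5 of a hydroxyl group that also holds boron. Here is the step: `[Pd+:2](<-[P:1](C(C)(C)C)(C(C)(C)C)C(C)(C)C)(<-[OH:5][B-:3]1(OCCO1)[c:4]1ccc(cc1)F)[c:6]1cnc(cc1)Nc1nc2c([nH]1)cc(N1CCNCC1)cc2>>[Pd:2](<-[OH:5][B:3]1OCCO1)([c:6]1ccc(nc1)Nc1[nH]c2c(ccc(N3CCNCC3)c2)n1)(<-[P:1](C(C)(C)C)(C(C)(C)C)C(C)(C)C)[c:4]1ccc(cc1)F`

Pd2 carries tri-tert-butylphosphine through P1. Both energies and geometries are those of the neural network potential OrbMol v2. The pyridine ring carries, through an amino link, a benzimidazole with a piperazine ring on it, and that whole arm comes through the step with its bonds unchanged. B3 sits in a five-membered ring made of two oxygens and an ethylene bridge. Besides those oxygens it holds O5 and C4, and C4 belongs to a phenyl ring with fluorine at the opposite ring position. At the start B3 has four bonds and a negative charge; at the end of the arrow it has three bonds and no charge, and the fluorophenyl ring hangs on Pd2. The mover, then, is the fluorophenyl ring. The change drawn is a transmetalation from boron to palladium. Pd2-C4 forms and C4-B3 breaks.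

The drawing leaves some questions open. Where does the fluorophenyl ring sit before anything happens? C4 already touches Pd2 at the start, though the drawing shows no bond between the two. How do the groups stand around the metal during the crossing? At the transition state C4 stands opposite P1, and O5 opposite C6. How far has the transfer run at that point? Pd2-C4 stands at 2.14 Å at the saddle, against 2.36 Å in the first minimum and 2.02 Å in the second minimum. C4-B3 moves from 1.64 Å in the first minimum to 1.99 Å at the saddle. What happens to the link between boron and the hydroxyl oxygen? B3-O5 is 1.55 Å in the first minimum, 1.46 Å in the transition state and 1.39 Å in the second minimum.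

The angles at the metal come next. The angle C6-Pd2-C4 reads 86° at the transition state, against 98° in the first minimum and 80° in the second minimum. The angle C6-Pd2-O5 reads 162° in the transition structure, against 165° in the first minimum and 162° in the second minimum. The two remaining metal bonds finish the shape. Pd2-P1 is 2.34 Å in the first minimum, 2.40 Å in the transition state and 2.48 Å in the second minimum. Pd2-C6 is 1.96 Å in the first minimum, 1.97 Å at the saddle point and 1.98 Å in the second minimum. The potential approximates ωB97M-V in def2-TZVPD.

Now, what does the crossing cost? Barriers count from the first minimum, in gas-phase electronic energy. The step needs a climb of 9.5 kcal/mol to the saddle point. One initial conformer underlies the barrier. The second minimum sits 2.9 kcal/mol below the first. That leaves 12.4 kcal/mol for the reverse step. The other steps of the cycle were not computed.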